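Exam question: for the step `C[S-:2].C[CH2:3][N+:6](C)(C)C>>C[S:2][CH2:3]C.C[N:6](C)C`, how high is the barrier, how long are the two changing bonds at the transition state, and what does that transition state look like?

The forecaster could see the structures, the bonds that change, the level and the medium; it could see no number of the calculation. The forecast comes first here, and the calculation then takes up the same items one by one.

The step drawn here, read from left to right, is a bimolecular nucleophilic substitution at an onium salt by an anion.

Partner A is `C[S-:2]`, which bears S2, and partner B is `C[CH2:3][N+:6](C)(C)C`, which bears C3 and N6.

The drawing alone supplies the following. S2 carries a formal negative charge and one methyl group. N6 carries a formal positive charge and three methyl groups, and its fourth bond goes to C3. C3 is a methylene carbon that also bears a methyl group. As drawn, S2-C3 forms and C3-N6 breaks. The two products, `CCSC` and `CN(C)C`, are neutral, while the two reactants are an anion and a cation. Anyone working without a computer starts from this information: two charged molecules, one new bond and one lost bond.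

The forecaster pictured S2 approaching C3 from the side opposite N6. The forecaster judged the sulfur anion to be well matched to this primary carbon. It reasoned that the opposite charges would cancel along the way. The forecaster argued that the polar medium would therefore favour the separated ions over the transition state, which would raise the barrier. The one methyl group on C3 should also raise the barrier, though not dramatically. The forecaster inferred one figure for the barrier from these points. At the transition state, both partial bonds should be stretched. The forecaster reasoned that a large, soft sulfur anion would begin bonding from far out. It assumed a definite length for each of the two bonds. The forecaster concluded that the transition state would be central.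

The calculation speaks to the lengths to begin with. The path runs in one stage. On the side of the bond that breaks, the path opens with C3-N6 measuring 1.52 Å at the reactant end of the path. The saddle point has C3-N6 measuring 2.09 Å at the transition state, and the forecast of 2.10 Å for C3-N6 came out 0.01 Å too long, which counts as a hit. On the side of the new bond, the path closes with S2-C3 measuring 1.83 Å at the product end of the path. The optimised saddle-point structure has S2-C3 measuring 2.56 Å at the transition state. The forecast of 2.50 Å for S2-C3 came out 0.06 Å too short, which counts as a hit.

How far have the two bonds come at that point? Bond orders are Wiberg bond orders in the IAO basis and charges are IAO charges, at B3LYP-D3(BJ)/ma-def2-SVP (with p functions on hydrogen). The saddle point carries an S2-C3 bond order of 0.41 at the transition state and a C3-N6 bond order of 0.41. In terms of progress, S2-C3 stands at 40% of its change in bond order, and C3-N6 stands at 56% of its change in bond order. The two forming and breaking bonds have made 48% of their change in bond order on average, with a synchronicity of 0.84 at the transition state. The blind forecast that the transition state would be central holds: this is a central transition state.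

What remains is the height of the climb. Unless something else is named, barriers are counted from the separated molecules and given in electronic energy, in a conductor-like polarizable continuum model of acetonitrile, at ωB97M-V/def2-TZVP//B3LYP-D3(BJ)/ma-def2-SVP (with p functions on hydrogen); the geometries were optimised in that medium too. Between the two ends of the step, the calculation finds a reaction energy of -13.7 kcal/mol at ωB97M-V/def2-TZVP//B3LYP-D3(BJ)/ma-def2-SVP (with p functions on hydrogen) in a conductor-like polarizable continuum model of acetonitrile, in electronic energy, between the separate, relaxed molecules of the two sides.

What does reaching the saddle point cost each partner? The electronic distortion energy of partner B at B3LYP-D3(BJ)/ma-def2-SVP (with p functions on hydrogen) in a conductor-like polarizable continuum model of acetonitrile, 34.7 kcal/mol, is larger than that of partner A, 0.1 kcal/mol. Working against that cost is an electronic interaction energy of -13.3 kcal/mol between the two distorted partners at the transition state at B3LYP-D3(BJ)/ma-def2-SVP (with p functions on hydrogen) in a conductor-like polarizable continuum model of acetonitrile. The 0.1 kcal/mol of electronic energy to distort partner A, the 34.7 kcal/mol of electronic energy to distort partner B and the electronic interaction energy of -13.3 kcal/mol between them add up to the barrier of 21.5 kcal/mol in electronic energy above the separated molecules at B3LYP-D3(BJ)/ma-def2-SVP (with p functions on hydrogen) in a conductor-like polarizable continuum model of acetonitrile. As for the frontier orbitals of the two partners, the gap from the HOMO of partner B to the LUMO of partner A at B3LYP-D3(BJ)/ma-def2-SVP (with p functions on hydrogen), 10.7 eV, is larger than the gap from the HOMO of partner A to the LUMO of partner B at B3LYP-D3(BJ)/ma-def2-SVP (with p functions on hydrogen), 5.0 eV.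

The final question is how the height reads across the methods.

Level after level on the same structures (the saddle point and the minima on both sides, from B3LYP-D3(BJ)/ma-def2-SVP (with p functions on hydrogen)), the barrier in electronic energy above the separated molecules in a conductor-like polarizable continuum model of acetonitrile reads 21.5 kcal/mol at B3LYP-D3(BJ)/ma-def2-SVP (with p functions on hydrogen), 18.3 kcal/mol at B3LYP-D3(BJ)/def2-TZVP, 25.7 kcal/mol at M06-2X/def2-TZVP, 21.3 kcal/mol at PBE0-D3(BJ)/def2-TZVP and 24.6 kcal/mol at ωB97M-V/def2-TZVP. The blind forecast of 20.0 kcal/mol for the barrier in electronic energy above the separated molecules at ωB97M-V/def2-TZVP//B3LYP-D3(BJ)/ma-def2-SVP (with p functions on hydrogen) in a conductor-like polarizable continuum model of acetonitrile came out 4.6 kcal/mol too low.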